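How far along its path does the saddle point of this step lie, and does the step go with the others of its class?

Let us start with the drawing, `C[C:11]1=[CH:3][CH2:7][C:2](OC(F)(F)F)=[CH:5][CH2:9]1>>C[c:11]1[cH:3][cH:7][c:2](OC(F)(F)F)[cH:5][cH:9]1.[H][H]`, and with what sits on and next to the reacting atoms. The two carbons that give up hydrogen are C7 and C9. Each is a ring methylene carrying two hydrogens, and the ones that leave are called H7 on C7 and H9 on C9. Neither carbon bears any group other than hydrogen. The groups sit one atom away. C7 has C2 as a neighbour, and C2 bears the trifluoromethoxy group, joined to the ring through its oxygen. The other neighbour of C7 is C3, which bears a hydrogen. C9 has C11 as a neighbour, and C11 bears the methyl group. The other neighbour of C9 is C5, which again bears a hydrogen.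

As drawn, from left to right, this step is a loss of dihydrogen from a cyclohexa-1,4-diene to an arene.

Now take the step bond by bond. The diene `C[C:11]1=[CH:3][CH2:7][C:2](OC(F)(F)F)=[CH:5][CH2:9]1` has a ring of six carbon atoms. Its drawn double bonds are C3-C11 and C5-C2, and C7 and C9 stand between them, joined through C3 and C11 on one side and through C2 and C5 on the other. Two bonds break, H7-C7 and C9-H9. One bond forms, H7-H9, and it joins two hydrogens that come from different carbons. That new bond gives `[H][H]`, which leaves as a molecule of its own. The second hydrogen on C7 stays in place, and so does the second hydrogen on C9. No ring bond breaks as drawn, so the six-membered ring stays closed. What remains is the arene `C[c:11]1[cH:3][cH:7][c:2](OC(F)(F)F)[cH:5][cH:9]1`. C7-C3, C7-C2, C11-C9 and C9-C5 are drawn single in the diene and gain double-bond character in the arene, while C3-C11 and C5-C2, drawn double in the diene, become ring bonds of the arene. The methyl group stays on C11 and the trifluoromethoxy group stays on C2, and these two carbons are separated by two ring atoms on either way round the ring.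

Counted from the minimum at the reactant end of the path, the energies are electronic, at B3LYP-D3(BJ)/def2-SVP in the gas phase; how far a bond has come is measured by the share made of its change in Wiberg bond order from end to end of the path. 49.1 kcal/mol up to the saddle point, +0.5 kcal/mol from end to end of the path. The saddle point in numbers: H7-H9 1.04 Å (bond order 0.43), H7-C7 1.51 Å (bond order 0.46) and C9-H9 1.50 Å (bond order 0.46). On the mean the three forming and breaking bonds have come 48% of their way at the saddle point; the 113 steps of its class computed alike show a median of 48%, eight of ten between 46% and 48%: this step lies at the upper edge of that span, within a point of its end. Cut in two at their median reaction energy, -2.4 kcal/mol, these steps stand so: the more downhill half has its saddle points at a median of 47%, the other half at 48%: within a point of each other: in this class the two halves do not part; this step is of the less downhill half. From class to class: of the 167 classes computed alike, the third whose median reaction energies are the most downhill (-107.9 kcal/mol to -35.0 kcal/mol) has its classes' saddle points at a median of 26%, the middle third 39%, the third at the uphill end (-7.8 kcal/mol to +38.4 kcal/mol) 51%; this step's class, at -2.4 kcal/mol, is of the last third; for related steps textbooks know this direction, the more downhill the earlier the saddle point, as the Hammond postulate. Eight of ten or more of the steps of this step's class keep within 2 points of its median; allow for as much on a next step of the class.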